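Across this step every bond stays in place, and the start and the end carry one and the same drawing. The first molecule is `Cc1c(/C=C2\C(=O)Nc3ccc(F)cc32)[nH]c[c:3]1[NH:1][C:4]([C@H:2]1[NH:5]CC[CH2:7]1)=[O:8]`, compound P, and the second is `Cc1cccn[c:12]1[NH:11][C:10]([C@H](C)c1ccc(-c2ccccc2)c(F)c1)=[O:9]`, compound Q. Each shows a turn around the bond from carbon to nitrogen of an N-aryl amide. At the moving part the two drawings share one arrangement: a carbonyl carbon, C4 in the first and C10 in the second, is bonded to its oxygen, to a nitrogen and to a saturated carbon, and that nitrogen, N1 or N11, carries one hydrogen and one ring carbon. The ring partners differ. C3 belongs to a five-membered aromatic ring whose own nitrogen bears a hydrogen and lies away from C3, while C12 belongs to a six-membered aromatic ring and has the ring nitrogen directly beside it. In both rings a neighbouring carbon carries a methyl group. The saturated carbons differ too. C2 sits in a saturated five-membered ring and is bonded directly to N5, whereas the carbon beside C10 lies outside any ring and carries a methyl group and a fluorinated biphenyl group.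

Both energies and geometries are those of OrbMol v2, which is a neural network potential. The account opens with the first drawing. In the starting form C3 of compound P stands on the side of O8, and in the final form H1 does. At the top of the barrier C3 and H1 of compound P straddle the carbonyl plane and lean toward O8. The torsion O8-C4-N1-H1 of compound P is about 180° in the starting form, 65° at the top of the barrier and about 5° in the final form. At the top of the barrier C4-N1 of compound P comes to 1.45 Å; it is 1.35 Å in the starting form and 1.37 Å in the final form. The total of the bond angles around N1 of compound P reads about 330° at the top of the barrier, against 360° in the starting form and 359° in the final form. A turn about C3-N1 of compound P comes with the motion, and a turn about C4-C2 of compound P comes with the motion. The torsion angle N1-C4-C2-C7 of compound P moves from about 115° through 66° at the top of the barrier to about -160°. H1···N5 of compound P goes from 2.1 Å in the starting form to 3.7 Å at the top of the barrier and to 3.9 Å in the final form. Counting starts at the first minimum, in gas-phase electronic energy. The energy profile holds a barrier of 22.1 kcal/mol for compound P and a barrier of 16.6 kcal/mol for the way back of compound P. One starting conformer of each molecule was followed. The end of compound P lies 5.5 kcal/mol above the start.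

The second drawing follows the same kind of path. The side of O9 of compound Q is held by H11 in the starting form and by C12 in the final form. C10-N11 of compound Q is 1.38 Å in the starting form, 1.45 Å at the top of the barrier and 1.37 Å in the final form. A turn about C12-N11 of compound Q comes with the motion. Its energy profile holds a barrier of 14.1 kcal/mol for compound Q. Each molecule has a single located saddle point here, and more may exist. The step of compound Q ends 1.0 kcal/mol above its start. The potential was built to copy ωB97M-V/def2-TZVPD. Set side by side, the two profiles give one comparison. Compound Q passes over a barrier 8.0 kcal/mol lower than that of compound P. A fluorinated benzene ring fused to a five-membered lactam hangs from the aromatic ring of the first drawing through a carbon-carbon double bond, and the biphenyl group extends the second drawing. These molecules differ in more than the groups beside the axis.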